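As drawn, the diene `[CH2:6]=[CH:8][C:3](=[CH2:7])C` carries a methyl group on C3, next to the terminal methylene carbon C7; its other terminus, C6, is joined to the unsubstituted C8. In `C/[CH:2]=[CH:1]/[N+](=O)[O-]` the nitro group sits on C1 and a methyl group on C2. The bonds C6-C2 and C7-C1 form, so a six-membered carbocycle closes, `CC1=CC[C@H](C)[C@@H]([N+](=O)[O-])C1`. The saddle point located is the exo one, with the reacting atoms in a ring of six.

The forecaster reasoned that the nitro group makes the alkene a good partner for the methylated diene. It reasoned that such a pairing should give a barrier typical of an activated cycloaddition in the gas phase. For the reaction energy the forecaster argued that pi bonds are exchanged for sigma bonds, so that energy should be released.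

A convention is needed at this point: unless something else is named, an energy here is an electronic energy at ωB97M-V/def2-TZVP on geometries from B3LYP-D3(BJ)/def2-SVP in the gas phase, and a barrier is counted from the separated molecules. For the exo saddle point the calculation gives an 18.6 kcal/mol barrier in electronic energy above the separated molecules at ωB97M-V/def2-TZVP//B3LYP-D3(BJ)/def2-SVP in the gas phase. On the height of the step, the blind forecast of 18.0 kcal/mol for the barrier in electronic energy above the separated molecules at ωB97M-V/def2-TZVP//B3LYP-D3(BJ)/def2-SVP in the gas phase lies 0.6 kcal/mol under the calculated value and counts as a hit. The blind forecast of -36.0 kcal/mol for the reaction energy in electronic energy between the separate, relaxed molecules of the two sides at ωB97M-V/def2-TZVP//B3LYP-D3(BJ)/def2-SVP in the gas phase lies 13.7 kcal/mol over the calculated value.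

The same saddle point can be quoted in other kinds of energy. Zero-point energy is the vibrational energy that a molecule keeps even in its lowest vibrational state. With that term included one obtains a 20.3 kcal/mol barrier in electronic energy with zero-point energy above the separated molecules at ωB97M-V/def2-TZVP//B3LYP-D3(BJ)/def2-SVP in the gas phase. The thermal terms then lead to a 19.6 kcal/mol barrier in enthalpy above the separated molecules at ωB97M-V/def2-TZVP//B3LYP-D3(BJ)/def2-SVP in the gas phase. The next kind in the series brings a 33.2 kcal/mol barrier in free energy (harmonic, 1 atm) above the separated molecules at ωB97M-V/def2-TZVP//B3LYP-D3(BJ)/def2-SVP in the gas phase. Changing the treatment of the low modes yields a 33.9 kcal/mol barrier in free energy (low modes after Grimme, 1 atm) above the separated molecules at ωB97M-V/def2-TZVP//B3LYP-D3(BJ)/def2-SVP in the gas phase. With the harmonic treatment and the other standard state, the computed value is a 31.3 kcal/mol barrier in free energy (harmonic, 1 M) above the separated molecules at ωB97M-V/def2-TZVP//B3LYP-D3(BJ)/def2-SVP in the gas phase.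

There remains the starting point of the count. The two partners form a complex on the way to the saddle point, and from that minimum the climb amounts to a 21.3 kcal/mol barrier in electronic energy above the complex of the two partners at ωB97M-V/def2-TZVP//B3LYP-D3(BJ)/def2-SVP in the gas phase. With the same starting point, the optimised structures show a 24.7 kcal/mol barrier in free energy (harmonic, 1 M) above the complex of the two partners at ωB97M-V/def2-TZVP//B3LYP-D3(BJ)/def2-SVP in the gas phase.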